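`[CoH:3]<-1(<-[P:2](c2ccccc2)(C)C)(<-[C-:6]#[O+])(<-[CH:4](Cn2c(cs/c2=N\N=C\c2ccco2)C)=[CH2:5]1)<-[C-]#[O+]`

Our organic partner is an allyl group on the ring nitrogen of a methyl thiazoline that carries a furyl azine; its alkene C4-C5 sits side-on on Co3, which also holds the hydride H3. Let us put the whole step on the board: `[CoH:3]<-1(<-[P:2](c2ccccc2)(C)C)(<-[C-:6]#[O+])(<-[CH:4](Cn2c(cs/c2=N\N=C\c2ccco2)C)=[CH2:5]1)<-[C-]#[O+]>>[Co:3](<-[C-:6]#[O+])(<-[P:2](C)(c1ccccc1)C)([CH2:5][CH2:4]Cn1c(C)cs/c1=N\N=C\c1ccco1)<-[C-]#[O+]`. An arrow in the drawing shows a ligand atom that lends electrons to the metal, and arrows from neighbouring carbons stand together for one side-on hold. What else sits on the metal? The ligands of Co3 at the start include dimethylphenylphosphine and two carbon monoxide ligands. The step is a hydride shift from cobalt to the inner carbon of a bound alkene. C4-H3 forms while Co3-H3 and Co3-C4 turn into an agostic contact. The origin of both geometries and energies is OrbMol v2, a neural network potential; OrbMol v2 imitates ωB97M-V/def2-TZVPD, and a small network taught at that level on like steps corrected geometries and energies alike. All three points were treated as singlets.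

The forecaster saw the drawing, the kind of step, the method and a note on the starting form, but no number. The forecaster sent H3 to C4 with Co3 keeping C5, and it judged that this held the heterocycle-bearing chain clear of the metal, with only modest crowding at the transition state. It reasoned that the two carbonyls kept the hydride mobile, while the donating phosphine enriched the metal, held the alkene somewhat more firmly and, standing beside H3, eased the hydride's departure a little. It expected a moderate barrier, as the alkene had to turn into line with the metal-hydrogen bond and the cost of that turn was folded into the climb. It judged the product, an unsaturated alkyl, mildly downhill, as a strong carbon-hydrogen bond and a metal-alkyl bond replaced the side-on hold, with an agostic contact or a relaxed shape adding some relief. The forecaster expected an early, strongly three-centred saddle point, with H3 still near the metal and the new bond still long.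

Now the board fills in. Numbers mean gas-phase electronic energy, counted from the starting form. The hydride faces a climb of 9.7 kcal/mol to the saddle point. One starting conformer stands behind the barrier. The forecast of 9.0 kcal/mol for the barrier ended up 0.7 kcal/mol too low. Electronic energies hold no zero-point energy, while a hydrogen moves in this step. Where does the step finish on our energy axis? Counted from the start, the final form is 3.0 kcal/mol higher. The guess of -6.0 kcal/mol for the end minus the start came out 9.0 kcal/mol too low. And where does H3 finish? It is not drawn, but at the end H3 and C4 are still held by Co3, an agostic contact.

We turn to the atoms in motion, beginning with the new bond. C4-H3 is 1.62 Å in the transition structure and 1.18 Å in the product form. For C4-H3 in the transition structure the guess was 1.70 Å, 0.08 Å too long. Now the bond that H3 leaves. Co3-H3 measures 1.49 Å at the saddle point, against 1.46 Å in the reactant form and 1.69 Å in the product form. For Co3-H3 in the transition state the guess came to 1.53 Å, 0.04 Å too long. The metal's grip on the inner carbon comes next. Co3-C4 is 2.08 Å at the transition state, against 2.04 Å in the reactant form and 2.18 Å in the product form. At the transition state C4-C5 comes to 1.41 Å; it is 1.40 Å in the reactant form and 1.49 Å in the product form. What about the terminal carbon? At the transition state Co3-C5 is 2.04 Å, in the product form 1.96 Å. How does the alkene sit during all this? At the start the alkene lies across the line from Co3 to H3, and at the transition state it is still partly turned. The angle C5-Co3-H3 measures 86° at the saddle point. And the phosphine? On Co3, P2 starts beside H3, and at the end it still stands beside H3. Co3-P2 goes from 2.16 Å in the reactant form to 2.21 Å in the transition state and to 2.23 Å in the product form. Co3-C6 is 1.80 Å in the reactant form, 1.77 Å in the transition state and 1.76 Å in the product form. The other steps of the cycle were left out. Forms with the ligands rearranged were not computed. No other reactive group of the molecule was tested. The calculation did not choose which carbon ends on cobalt; the drawing set it.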